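Which bonds have to break, and which change their order, when `COc1ccccc1[C:5]1=[C:1](C)[CH2:8][S@:4](=O)[O:3][CH2:9]1>>COc1ccccc1[C:5]([C:1](C)=[CH2:8])=[CH2:9].O=[S:4]=[O:3]` runs?

As drawn, from left to right, this step is a retro-hetero-Diels-Alder loss of sulfur dioxide from a sultine to a diene.

Two bonds have to break: C8-S4 and C9-O3. Both belong to the six-membered ring of the sultine, which runs from C5 through C1, C8, S4 and O3 to C9 and closes back on C5. That ring holds one carbon-carbon double bond, C1-C5. C1 bears a methyl group, and C5 bears an aryl ring with a methoxy group ortho to the point of attachment. C8 and C9 are both methylene carbons, C8 bound to sulfur and C9 to oxygen. S4 carries a doubly bonded oxygen beside O3 and is a stereocentre.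

Between atoms that stood apart in the sultine, no new bond has to be made. The remaining changes fall on bonds already there: C8-C1 rises to a double bond, C5-C9 rises to a double bond, and C1-C5 drops to a single bond. O3-S4 also rises to a double bond. The product `[CH2:8]=[C:1](C)[C:5](=[CH2:9])c1ccccc1OC` is a diene whose two double bonds end in the methylene carbons C8 and C9, and S4 with its two oxygens makes up sulfur dioxide `O=S=O`, bearing no bond to carbon. At the saddle point the reacting atoms form a ring of six atoms, and that shape is endo.

Both barriers count from the reactant at its lowest located minimum, at B3LYP-D3(BJ)/def2-SVP in the gas phase, with geometries and harmonic frequencies of that level; in this class one molecule passes through the saddle point. Zero-point energy is what a molecule's vibrations keep at absolute zero; a barrier takes in its change from starting point to saddle point. The electronic barrier of this step, 18.8 kcal/mol, becomes 17.1 kcal/mol with zero-point energy: the correction amounts to -1.7 kcal/mol. Counted over 324 of the class's steps, the correction has a median of -1.7 kcal/mol; the middle four fifths reach from -1.9 kcal/mol to -1.5 kcal/mol; the step told here lies inside that range. On a further step of the class take 1.7 kcal/mol off the electronic barrier and keep a margin of 0.2 kcal/mol: that held in at least four of five counted steps. Applied here the rule yields 17.1 kcal/mol, the calculation 17.1 kcal/mol; that leaves 0.0 kcal/mol, which is inside the margin.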